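The forecaster thought at once of two hydrogens handed over in a single pass around a ring of six atoms. The structures allow that reading: partner A is `N[CH2:9][OH:3]`, which bears O3, H9, H3 and C9, and partner B is `C/[CH:8]=[CH:1]\N`, which bears C1 and C8. The reaction as drawn is `N[CH2:9][OH:3].C/[CH:8]=[CH:1]\N>>N[CH:9]=[O:3].C[CH2:8][CH2:1]N`. C9-H9 breaks and O3-H3 breaks, while H9-C1 forms and H3-C8 forms. C9-O3 rises to a double bond and C1-C8 drops to a single bond. The ring is made of C9, H9, C1, C8, H3 and O3.

The forecaster reasoned that the polarities of the two molecules would suit each other. It thought that the alkene carbon bearing the methyl group would act as a nucleophile and would take the acidic hydrogen from oxygen. The forecaster held that the neighbouring carbon, next to nitrogen, would then carry positive character and should accept the hydride-like hydrogen from the carbinol carbon. The amino group on the hydrogen-giving molecule was expected to steady the positive charge growing on that carbon. From these helping groups the forecaster concluded that the barrier should lie below what it would assign to an unpolarized transfer of two hydrogens. It expected the proton handover to run in front of the hydride handover, and it guessed the two new carbon-hydrogen distances with that in mind. The forecaster judged that heat release and the reorganizing of many bonds in a ring would balance, so that the transition state should sit midway.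

Now to what the calculation gives for the geometry. The saddle point shows lengths of 1.58 Å for H9-C1 and 1.24 Å for H3-C8 and 1.22 Å for C9-H9 and 1.38 Å for O3-H3 at the transition state. The motion across it has a single imaginary frequency of 1028i cm-1, and O3-H3 makes up 38% of the stretching of the four forming and breaking bonds in the imaginary mode. A word on terms is needed here: by bond order is meant the Wiberg bond order in the IAO basis, by charge the IAO charge. On the side of the hydrogen from oxygen, the calculation finds that O3-H3 has covered 63% of the way to its product bond order at the transition state and that H3-C8 has covered 61% of the way to its product bond order. On the side of the hydrogen from carbon, C9-H9 has covered 30% of the way to its product bond order, and H9-C1 has covered 29% of the way to its product bond order. Over the whole ring, the four forming and breaking bonds have made 46% of their change in bond order on average. According to the calculation, the path has a single stage. The charge flow between the molecules can also be read: partner B has given up 0.13 e of charge at the transition state.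

The next question is how high the pass lies. For the energies, barriers are counted from the separated molecules; unless something else is named they are given in electronic energy, in the gas phase, at B3LYP-D3(BJ)/def2-SVP. The calculation gives a 26.1 kcal/mol barrier in electronic energy above the separated molecules at B3LYP-D3(BJ)/def2-SVP in the gas phase. Splitting that height into its parts, the calculation finds that the electronic distortion energy of partner B at B3LYP-D3(BJ)/def2-SVP in the gas phase, 15.8 kcal/mol, is smaller than that of partner A, 62.3 kcal/mol. Set against these costs is an electronic interaction energy of -52.1 kcal/mol between the two distorted partners at the transition state at B3LYP-D3(BJ)/def2-SVP in the gas phase. From one side of the equation to the other the calculation gives a reaction energy of -24.5 kcal/mol in electronic energy between the separate, relaxed molecules of the two sides at B3LYP-D3(BJ)/def2-SVP in the gas phase.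

That leaves the guesses, one at a time. On the height of the pass, the blind forecast of 30.0 kcal/mol for the barrier in electronic energy above the separated molecules at B3LYP-D3(BJ)/def2-SVP in the gas phase came out 3.9 kcal/mol too high. On the bond from the carbinol hydrogen to the carbon next to nitrogen, the blind forecast of 1.45 Å for H9-C1 at the transition state came out 0.13 Å too short, which counts as a hit. On the bond from the hydroxyl hydrogen to the methyl-bearing carbon, the forecast of 1.40 Å for H3-C8 came out 0.16 Å too long. On where the saddle point lies along the way, the blind forecast that the transition state would be central holds: the transition state is central. For steps of this kind the more reliable ωB97M-V/def2-TZVP puts the barrier about 10 kcal/mol higher than B3LYP-D3(BJ)/def2-SVP does, which would make it about 36 kcal/mol for this step.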